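`N[C@H:8]1[C:9](=O)[CH2:4][CH2:1]1`

An amino group sits on C8 and a carbonyl group on its neighbour C9 in the reaction `N[C@H:8]1[C:9](=O)[CH2:4][CH2:1]1>>N[CH:8]=[CH2:1].O=[C:9]=[CH2:4]`. Two carbon-carbon bonds break and two carbon-carbon single bonds become double bonds: this pattern the step shares with the other members of its class, steps that start from one molecule, all from two public data sets, all recomputed at one level. Of a structure only the changing bonds, and which of them have an atom in common, decide on membership; 10 non-hydrogen atoms is the largest member's size. The reactant is a cyclobutanone, a ring of four carbon atoms joined in the order C8, C9, C4, C1. C9 is the carbonyl carbon and carries no hydrogen; C8 is a stereocentre with the amino group and one hydrogen; C4 and C1 are methylene carbons bonded to each other. C8-C9 breaks, which separates the carbon bearing the amino group from the carbonyl carbon. C4-C1 breaks, which separates the two methylene carbons. These two bonds share no atom, so the ring opens in two places and one molecule gives two. C8-C1 rises to a double bond in ethenamine, where C8 bears the amino group and one hydrogen, is no stereocentre, and has C1 as a methylene end. C4-C9 rises to a double bond in ketene, where C9 bears the oxygen and C4, and C4 is a methylene end. At the saddle point the reacting atoms form a ring of four atoms. The two barriers told here count from the minimum at the reactant end of the path; in this class one molecule passes through the saddle point; all at B3LYP-D3(BJ)/def2-SVP, geometries and harmonic frequencies too, as an ideal gas at 298.15 K and 1 atm. The Gibbs free energy of activation is the electronic barrier plus the changes in zero-point energy and thermal enthalpy, plus the entropy term, which is minus the temperature times the change in entropy. This step has an electronic barrier of 52.2 kcal/mol; in free energy it stands at 49.8 kcal/mol: a correction of -2.4 kcal/mol. In the 63 steps counted for this class the median correction is -3.3 kcal/mol, four in five from -5.0 kcal/mol to -1.7 kcal/mol; this step's correction lies inside that range. For a further step of the class: its electronic barrier less 3.3 kcal/mol, margin 1.7 kcal/mol: enough in at least four of five counted steps. The rule's answer for this step is 48.9 kcal/mol, the calculated barrier 49.8 kcal/mol; they part by 0.9 kcal/mol: inside the margin.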